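Start with me at the reactant end of the path, with two molecules on the board. Here is the whole step as drawn: `N#CC/[CH:4]=[S+:6]/[O-:8].CC(C)(C)[C:2]#[CH:3]>>CC(C)(C)[C:2]1=[CH:3][C@H:4](CC#N)[S:6][O:8]1`. As drawn, from left to right, this step is a 1,3-dipolar cycloaddition of a sulfine (a thiocarbonyl oxide) to an alkyne.

Take the left-hand molecule. C4 carries one hydrogen and a cyanomethyl group, and a double bond joins it to S6. S6 bears a formal positive charge, and O8, bonded to S6, bears a formal negative charge. Now the right-hand molecule. C2 carries a tert-butyl group, C3 carries a hydrogen, and a triple bond joins the two carbons.

What does the drawn product tell you? C3 is now joined to C4 and O8 is now joined to C2, so a ring closes. Count round it: C2, C3, C4, S6, O8. That makes a ring of five atoms. Two bonds form, then: C4-C3 and O8-C2. In the drawing, C4-S6 drops to a single bond, and C3-C2 goes from a triple bond to a double bond. Both formal charges are gone from the drawn product. And the cyano group? Its carbon-nitrogen triple bond stands the same on both sides, so you can leave it aside.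

Two questions lie open, and you will meet them along the path. You need two conventions for that. For the bonds, the bond orders are of Wiberg's kind, in the IAO basis. For the energies, the level is B3LYP-D3(BJ)/def2-SVP in the gas phase and the energies are given in electronic energy, unless something else is named; a barrier is counted from the complex of the two partners.

Now put your eye on the pair C4 and C3, and on the pair O8 and C2. 25% into the stretch of the path in which the bonds change, the electronic energy at B3LYP-D3(BJ)/def2-SVP in the gas phase stands at 15.2 kcal/mol above the complex of the two partners; C4-C3 is 2.27 Å long (bond order 0.25), O8-C2 is 2.46 Å long (0.15).

Where does the transition state lie? The transition state comes at 33% of the stretch of the path in which the bonds change, and judged by how far the bond changes have come, the transition state is early.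

How high is that crest? The calculation puts it at a barrier of 16.1 kcal/mol in electronic energy above the complex of the two partners at B3LYP-D3(BJ)/def2-SVP in the gas phase. Next to it stands a barrier of 23.7 kcal/mol in electronic energy above the complex of the two partners at ωB97M-V/def2-TZVP//B3LYP-D3(BJ)/def2-SVP in the gas phase.

Do the two new bonds change together, or one after the other? Along the path C4-C3 changes before O8-C2.

Go on along the path and look at C4-C3 and O8-C2 once more. 50% into the stretch of the path in which the bonds change, the electronic energy at B3LYP-D3(BJ)/def2-SVP in the gas phase stands at 9.5 kcal/mol above the complex of the two partners; C4-C3 is 1.86 Å long (bond order 0.71), O8-C2 is 2.21 Å long (0.43).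

Mark this, though: the point at 50% of that stretch is not the path's end: its energy stands 71.5 kcal/mol above the minimum at the product end of the path. The calculation gives a reaction energy of -62.0 kcal/mol in electronic energy between the minima at the two ends of the path at B3LYP-D3(BJ)/def2-SVP in the gas phase. Oxidised sulfur needs a larger basis than def2-SVP. This step's reaction energy is better taken from ωB97M-V/def2-TZVP, which on the same geometries gives -53.1 kcal/mol.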